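`C[C@H:3]([C:8](CC#N)=[O:1])[Si:2](C)(C)C>>C/[CH:3]=[C:8](\CC#N)[O:1][Si:2](C)(C)C`

`C[C@@H:3]([C:8](C1CC1)=[O:1])[Si:2](C)(C)C>>C/[CH:3]=[C:8](\C1CC1)[O:1][Si:2](C)(C)C`

Each of the two reactions drawn here, read from left to right, is a 1,3-shift of a silyl group from carbon to oxygen.

The group on C8 is the change between the two structures. In the cyanomethyl member, C8 bears a methylene carbon that carries a cyano group; in the cyclopropyl member, C8 bears a carbon of a ring. That ring has three carbon atoms. Both reactants are alpha-silyl ketones. C8 is the carbonyl carbon and O1 the carbonyl oxygen, and the neighbouring carbon C3 holds a methyl group, a hydrogen and the trimethylsilyl group, attached through Si2. In both reactions the Si2-O1 bond forms and the Si2-C3 bond breaks. As drawn, C3-C8 rises to a double bond and C8-O1 drops to a single bond. C8 is an end of neither the bond that forms nor the bond that breaks, and it stands next to both O1 and C3, so the varied group lies one atom away from those two atoms. The cyano group and the ring are drawn intact on both sides of each reaction. Both products are silyl enol ethers: C3 keeps its methyl group and hydrogen, and C8 holds O1, now bearing the trimethylsilyl group, along with the varied group.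

Gaps of 1.0 kcal/mol or less are left uncalled; the energies in both media rest on the geometries optimised in the gas phase; electronic energy and the level B3LYP-D3(BJ)/def2-SVP apply to every barrier here; either member's barrier starts from the reactant at its lowest located minimum.

In the gas phase, the cyanomethyl member has a barrier of 34.9 kcal/mol and the cyclopropyl member one of 32.2 kcal/mol; the cyclopropyl member's is the lower by 2.7 kcal/mol.

In a conductor-like polarizable continuum model of acetonitrile the barrier is 35.6 kcal/mol for the cyanomethyl member and 33.8 kcal/mol for the cyclopropyl member: the two lie 1.8 kcal/mol apart, and the cyclopropyl member has the lower barrier.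

Between the gas phase and the conductor-like model of acetonitrile the two barriers move by +0.7 kcal/mol (the cyanomethyl member) and +1.6 kcal/mol (the cyclopropyl member); taken as the cyclopropyl member's barrier less the cyanomethyl member's, the gap is -2.7 kcal/mol in the gas phase and -1.8 kcal/mol in the conductor-like model of acetonitrile, a move of 0.9 kcal/mol.

With 196 pairs of 185 reactions of this class counted, a single barrier moves by a median of 0.8 kcal/mol, the gap of a pair by a median of 0.5 kcal/mol, signs left aside; eight of ten gaps stay within 0.9 kcal/mol; counted over the 127 pairs whose gap is called in the gas phase: the same order in the conductor-like model of acetonitrile in 114, the other order in none, too close to call in 13; this pair is one of those counted.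

Turning to a further pair of the class, the gap in the conductor-like model of acetonitrile is estimated as the gap in the gas phase, plus or minus 0.9 kcal/mol in eight cases of ten; a barrier by itself moves by 0.8 kcal/mol in the median, more than a gap (0.5 kcal/mol) but less than twice as far; these numbers leave aside how near the continuum model comes to the truth.

For this pair the gap's move is 0.9 kcal/mol: within the 0.9 kcal/mol that covers eight cases of ten; the order of the two holds, with the cyclopropyl member the lower in the gas phase as in the conductor-like model of acetonitrile.

How often such an estimate holds was counted on some computed cases of the class; for further cases it may hold less often.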